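In `CS(=O)(=O)[N:6]=[N+:3]=[N-:5].C/[CH:7]=[CH:2]/[N+](=O)[O-]>>CS(=O)(=O)[N:6]1[N:3]=[N:5][C@@H:7](C)[C@@H:2]1[N+](=O)[O-]`, the bonds to be made are N6-C2 and N5-C7. N6-N3 drops to a single bond, and C2-C7 drops to a single bond. N6 carries the sulfonyl group, C2 the nitro group and C7 the methyl group. The product holds a ring of five atoms: N6, N3, N5, C7 and C2. The step drawn here, read from left to right, is a 1,3-dipolar cycloaddition of an azide to an alkene.

The saddle point and the minima on both sides were optimised at B3LYP-D3(BJ)/def2-SVP in gas phase, and each further level here is a single point on those geometries. How high is the barrier at the level of the geometry? What do the single points give on the same structures? Unless something else is named, barriers are counted from the separated molecules and given in electronic energy, in the gas phase, at B3LYP-D3(BJ)/def2-SVP.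

The optimised structures give a barrier that comes to 12.5 kcal/mol above the separated molecules, in electronic energy at B3LYP-D3(BJ)/def2-SVP in the gas phase. The single point that keeps the basis set of the geometry gives a barrier that comes to 21.3 kcal/mol above the separated molecules, in electronic energy at B3LYP/def2-SVP//B3LYP-D3(BJ)/def2-SVP in the gas phase. A second functional, taken with two basis sets, comes next. With the one basis set the calculation has a barrier that comes to 16.7 kcal/mol above the separated molecules, in electronic energy at M06-2X/6-31G(d)//B3LYP-D3(BJ)/def2-SVP in the gas phase. With the other it has a barrier that comes to 17.9 kcal/mol above the separated molecules, in electronic energy at M06-2X/6-311+G(d,p)//B3LYP-D3(BJ)/def2-SVP in the gas phase. The last single point, with a third functional, gives a barrier that comes to 18.1 kcal/mol above the separated molecules, in electronic energy at PBE0-D3(BJ)/def2-TZVP//B3LYP-D3(BJ)/def2-SVP in the gas phase.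

What separates the two sides of the step in energy? The geometry's own level has a reaction energy that comes to -28.2 kcal/mol between the separate, relaxed molecules of the two sides, in electronic energy at B3LYP-D3(BJ)/def2-SVP in the gas phase. The single point on the same basis set has a reaction energy that comes to -19.7 kcal/mol between the separate, relaxed molecules of the two sides, in electronic energy at B3LYP/def2-SVP//B3LYP-D3(BJ)/def2-SVP in the gas phase. For the second functional, the two basis sets give a reaction energy that comes to -34.1 kcal/mol between the separate, relaxed molecules of the two sides, in electronic energy at M06-2X/6-31G(d)//B3LYP-D3(BJ)/def2-SVP in the gas phase and a reaction energy that comes to -32.4 kcal/mol between the separate, relaxed molecules of the two sides, in electronic energy at M06-2X/6-311+G(d,p)//B3LYP-D3(BJ)/def2-SVP in the gas phase. The third functional gives a reaction energy that comes to -29.1 kcal/mol between the separate, relaxed molecules of the two sides, in electronic energy at PBE0-D3(BJ)/def2-TZVP//B3LYP-D3(BJ)/def2-SVP in the gas phase.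

How far does each single point stand from the geometry's own level for the barrier? The answer comes in the same order of levels. In electronic energy in the gas phase, the change from B3LYP-D3(BJ)/def2-SVP to B3LYP/def2-SVP//B3LYP-D3(BJ)/def2-SVP raises the barrier, counted from the separated molecules, by 8.8 kcal/mol. Next, in electronic energy in the gas phase, the change from B3LYP-D3(BJ)/def2-SVP to M06-2X/6-31G(d)//B3LYP-D3(BJ)/def2-SVP raises the barrier, counted from the separated molecules, by 4.2 kcal/mol. With the other basis set, in electronic energy in the gas phase, the change from B3LYP-D3(BJ)/def2-SVP to M06-2X/6-311+G(d,p)//B3LYP-D3(BJ)/def2-SVP raises the barrier, counted from the separated molecules, by 5.4 kcal/mol. For the third functional, in electronic energy in the gas phase, the change from B3LYP-D3(BJ)/def2-SVP to PBE0-D3(BJ)/def2-TZVP//B3LYP-D3(BJ)/def2-SVP raises the barrier, counted from the separated molecules, by 5.6 kcal/mol.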